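Look at what sits on the reacting atoms in `Clc1cccc([N:6]=[N+:2]=[N-:3])c1.CS(=O)(=O)/[CH:7]=[CH:9]/C>>CS(=O)(=O)[C@@H:7]1[N:6](c2cccc(Cl)c2)[N:2]=[N:3][C@H:9]1C`. N6 carries a phenyl ring with a chlorine at the meta position, N2 stands in the middle of the azide, and N3 at its end carries no substituent. On the alkene, C7 bears the methylsulfonyl group and C9 bears a methyl group, and each of these carbons also keeps one hydrogen. What must change? N6-C7 and N3-C9 are the new bonds, and the product holds a ring of five atoms: N6, N2, N3, C9 and C7. C7-C9 drops to a single bond, and so does N2-N6.

As drawn, from left to right, this step is a 1,3-dipolar cycloaddition of an azide to an alkene.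

How high is the barrier of this step? And when somebody quotes "the barrier", which number do they mean? You need a convention before you can answer. Unless something else is named, an energy here is an electronic energy at ωB97M-V/def2-TZVP on geometries from B3LYP-D3(BJ)/def2-SVP in the gas phase and a barrier is counted from the separated molecules. On that footing the calculation gives a 19.7 kcal/mol barrier at ωB97M-V/def2-TZVP//B3LYP-D3(BJ)/def2-SVP in the gas phase, in electronic energy, above the separated molecules.

Now go through the kinds of energy, one at a time. Zero-point energy is the vibrational energy that a molecule keeps even in its lowest state. With it included, you have a 20.6 kcal/mol barrier at ωB97M-V/def2-TZVP//B3LYP-D3(BJ)/def2-SVP in the gas phase, in electronic energy with zero-point energy, above the separated molecules. Next comes enthalpy, with a 20.2 kcal/mol barrier at ωB97M-V/def2-TZVP//B3LYP-D3(BJ)/def2-SVP in the gas phase, in enthalpy, above the separated molecules. And free energy? Here the saddle point stands at a 34.0 kcal/mol barrier at ωB97M-V/def2-TZVP//B3LYP-D3(BJ)/def2-SVP in the gas phase, in free energy (harmonic, 1 atm), above the separated molecules. Treat the low modes after Grimme, and you get a 35.2 kcal/mol barrier at ωB97M-V/def2-TZVP//B3LYP-D3(BJ)/def2-SVP in the gas phase, in free energy (low modes after Grimme, 1 atm), above the separated molecules. What does the standard state do? The harmonic treatment now comes to a 32.1 kcal/mol barrier at ωB97M-V/def2-TZVP//B3LYP-D3(BJ)/def2-SVP in the gas phase, in free energy (harmonic, 1 M), above the separated molecules. With the low modes after Grimme on that same standard state, the figure is a 33.3 kcal/mol barrier at ωB97M-V/def2-TZVP//B3LYP-D3(BJ)/def2-SVP in the gas phase, in free energy (low modes after Grimme, 1 M), above the separated molecules.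

Now keep the geometries and change the level. What do the other methods give? The barrier in electronic energy above the separated molecules in the gas phase, always with the saddle point and the minima on both sides as optimised at B3LYP-D3(BJ)/def2-SVP, comes to 11.6 kcal/mol at B3LYP-D3(BJ)/def2-SVP, 16.7 kcal/mol at M06-2X/6-31G(d), 22.7 kcal/mol at M06-2X/def2-TZVP, 11.8 kcal/mol at PBE0-D3(BJ)/def2-SVP and 19.7 kcal/mol at ωB97M-V/def2-TZVP. Take each one in turn against the level that produced the geometries. The first comparison is this one: set against B3LYP-D3(BJ)/def2-SVP, M06-2X/6-31G(d)//B3LYP-D3(BJ)/def2-SVP raises the barrier, counted from the separated molecules, by 5.1 kcal/mol; both barriers are in electronic energy in the gas phase. For the second, set against B3LYP-D3(BJ)/def2-SVP, M06-2X/def2-TZVP//B3LYP-D3(BJ)/def2-SVP raises the barrier, counted from the separated molecules, by 11.1 kcal/mol; both barriers are in electronic energy in the gas phase. And for the third, set against B3LYP-D3(BJ)/def2-SVP, PBE0-D3(BJ)/def2-SVP//B3LYP-D3(BJ)/def2-SVP moves the barrier, counted from the separated molecules, by 0.2 kcal/mol: the two values count as about the same; both barriers are in electronic energy in the gas phase.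

Where does the step lead? The path ends with a -17.7 kcal/mol reaction energy at B3LYP-D3(BJ)/def2-SVP in the gas phase, in electronic energy, between the minima at the two ends of the path. The same path shows a -21.6 kcal/mol reaction energy at ωB97M-V/def2-TZVP//B3LYP-D3(BJ)/def2-SVP in the gas phase, in electronic energy, between the minima at the two ends of the path.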